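`C/[C:2](C1OCCO1)=[S+:9]\[O-:4].FC(F)(F)[C:5]#[CH:7]`

Both reactions join a three-atom unit, C2, S9 and O4, to the alkyne `[CH:7]#[C:5]C(F)(F)F`, which carries a trifluoromethyl group on C5 and a hydrogen on C7. In each sulfine, C2 bears a methyl group and is drawn doubly bonded to S9, which bears O4. C2-C7 and O4-C5 are the new bonds, and the reacting atoms form a ring of five atoms at the transition state. The one change sits on C2, a reacting atom that takes up a new bond. There the dioxolanyl member `C/[C:2](=[S+:9]\[O-:4])C1OCCO1` carries a ring carbon bearing two oxygens, and the cyanomethyl member `C/C(CC#N)=[S+]\[O-]` carries a methylene with the cyano group.

From the structures, both groups should pull electron density from C2 through the bonds, and neither should be conjugated with the three-atom unit. The forecaster reasoned that the methylene should blunt this pull in the cyanomethyl group. It expected the dioxolanyl ring to obstruct the approach of the alkyne to C2. It reasoned that the ring oxygens would settle against S9 in the reactant and would have to give up that contact at the transition state. The forecaster expected the cyanomethyl member to have the lower barrier and guessed a size for the gap.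

What follows is electronic energy at ωB97M-V/def2-TZVP on geometries from B3LYP-D3(BJ)/def2-SVP in the gas phase wherever nothing else is named, with each barrier counted from the separated molecules. On the order of the two members, the blind forecast that the cyanomethyl member would have the lower barrier does not hold: the barrier in electronic energy above the separated molecules at ωB97M-V/def2-TZVP//B3LYP-D3(BJ)/def2-SVP in the gas phase for the cyanomethyl member, 21.9 kcal/mol, is higher than that for the 1,3-dioxolan-2-yl member, 20.6 kcal/mol. The blind forecast of 1.5 kcal/mol for the gap by which the cyanomethyl member would lie below the other, both barriers taken in electronic energy above the separated molecules at ωB97M-V/def2-TZVP//B3LYP-D3(BJ)/def2-SVP in the gas phase, came out 2.8 kcal/mol too large. From one member to the other, the barrier in electronic energy above the separated molecules at ωB97M-V/def2-TZVP//B3LYP-D3(BJ)/def2-SVP in the gas phase of the cyanomethyl member lies 1.3 kcal/mol above that of the 1,3-dioxolan-2-yl member.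

Each transition state can now be examined in turn. Bond orders are Wiberg bond orders in the IAO basis and charges are IAO charges, at B3LYP-D3(BJ)/def2-SVP. The transition state is early in both members. The atom carrying the varied group is C2, and the charge on C2 at the transition state of the cyanomethyl member, -0.10 e, is more positive than that at the transition state of the 1,3-dioxolan-2-yl member, -0.13 e. Across the two forming bonds and the other reacting atoms, the two members are about the same in the mean share of their change in bond order that the two forming bonds have made, the charge on O4, the charge on C7, the charge on C5 and the synchronicity, all at the transition state.

Each product, `C[C@]1(C2OCCO2)C=C(C(F)(F)F)OS1` and `C[C@]1(CC#N)C=C(C(F)(F)F)OS1`, contains a five-membered ring holding sulfur and oxygen. For the end of the step, the reaction energy in electronic energy between the separate, relaxed molecules of the two sides at ωB97M-V/def2-TZVP//B3LYP-D3(BJ)/def2-SVP in the gas phase for the cyanomethyl member, -54.3 kcal/mol, is higher than that for the 1,3-dioxolan-2-yl member, -56.9 kcal/mol. For the method that supplied the geometries, the barrier in electronic energy above the separated molecules at B3LYP-D3(BJ)/def2-SVP in the gas phase for the cyanomethyl member, 12.7 kcal/mol, is higher than that for the 1,3-dioxolan-2-yl member, 10.7 kcal/mol.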